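How far along its path does the saddle point of this step lie, how does that go with the reaction energy, and does this step go with its class?

Read off the drawing `COC(=O)c1ccc([C:2]#[N+:5][N-:3][C:9](C)=[CH2:7])cc1>>COC(=O)c1ccc([C:2]2=[N:5][N:3]=[C:9](C)[CH2:7]2)cc1`, C2 carries a benzene ring, and that ring bears a methyl ester group para to C2. C9 carries a methyl group and is doubly bonded to C7, a methylene end with two hydrogens and no other substituent. N3 and N5 stand between these two carbons and carry no substituent of their own. The reactant is thus an open chain that runs from C2 through N5 and N3 to C9 and C7. C2 is triply bonded to N5, N5 has a formal positive charge, and N3 has a formal negative charge. The aryl group therefore sits directly on one end of the chain, the methylene group forms the other end, and the methyl group stands on the carbon next to that methylene group.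

The product is a neutral ring with five members, two of them adjacent nitrogens, and it holds no formal charges.

As drawn, from left to right, this step is a 1,5-electrocyclisation of an N-vinyl nitrile imine.

The account of the step starts from the two ends of the chain. C2-C7 forms, and this is the one new bond between atoms that were apart in the reactant. It closes the ring. C9-C7 drops to a single bond. N3-C9 rises to a double bond. C2-N5, drawn triple on the left, is drawn double on the right. The formal charges on N5 and N3 are gone in the product. In the product C2 has three neighbours: the carbon of the benzene ring, N5 and C7. C7 keeps its two hydrogens and now stands between C2 and C9 as the one ring atom with hydrogens on it. C9 keeps its methyl group. No hydrogen moves as drawn, and the ester group and the benzene ring keep their bonds as drawn from left to right.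

Counted from the minimum at the reactant end of the path, the energies are electronic, at B3LYP-D3(BJ)/def2-SVP in the gas phase; how far a bond has come is measured by the share made of its change in Wiberg bond order from end to end of the path. This step's barrier is 17.8 kcal/mol and its reaction energy -39.8 kcal/mol. The saddle point in numbers: C2-C7 2.41 Å (bond order 0.32). The forming bond has come 27% of its way at the saddle point; the 108 steps of its class computed alike show a median of 26%, eight of ten between 25% and 28%: this step lies at the upper edge of that span, within a point of its end. Up to a reaction energy of -39.9 kcal/mol, their median, these steps make up the more downhill half, with saddle points at a median of 26%; the other half at 27%: within a point of each other: in this class the two halves do not part; this step is of the less downhill half. Its class beside two others computed alike, in the order of their median reaction energies; each gives that median and the median of how far the bonds have come at the saddle points: this step's class, 108 steps: -39.9 kcal/mol, 26%; a propargyl Claisen-type [3,3]-sigmatropic rearrangement to an allene, 206 steps: -23.6 kcal/mol, 39%; a [2+2] cycloreversion of a beta-lactam to an alkene and an isocyanate, 36 steps: +13.8 kcal/mol, 66%. A next step of this step's class has 2 points to allow for around the class's median: eight of ten or more of its steps keep within that. On the same geometries the more reliable ωB97M-V/def2-TZVP gives this step a reaction energy of -51.6 kcal/mol. At ωB97M-V/def2-TZVP the median reaction energy for this step's class would be about -51 kcal/mol in place of -39.9 kcal/mol.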